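Problem. The imine `C=NC(C)O` gives up two hydrogens as dihydrogen: `C[CH:9](O)[N:3]=[CH2:5]>>C[C:9](O)=[N+:3]=[CH-:5].[H][H]`. How high is the barrier of this step, and what is its reaction energy? The energies are electronic energies at B3LYP-D3/TZVP in the gas phase, each side as the set optimised it, each molecule on its own: the energies and the saddle point come from the RGD1 data set, which assigned the saddle point to this reaction with a trained classifier and reports no path followed from it at a DFT level. Ours are the bond orders (Wiberg, IAO basis) and the IAO charges, at B3LYP-D3(BJ)/def2-SVP on the set's geometries.

Solution. Read the drawn structures side by side. In the reactant, H9 sits on C9, the carbon that also carries the methyl and the hydroxyl group, and H5 sits on C5, the methylene carbon of the imine. N3 stands between the two carbons. In the products, C9-H9 and C5-H5 are broken and H5-H9 is the new bond of dihydrogen. What remains has a formal positive charge on N3 and a formal negative charge on C5. At the saddle point the reacting atoms C9, N3, C5, H5 and H9 form a ring of five atoms.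

From the structures the forecaster expected a high-energy, charge-separated heavy-atom product. It reasoned that adding dihydrogen back to such a species should carry a cost of its own, so the forward barrier should stand above the energy of the products by that cost. The forecaster argued that so costly a step should have a late transition state, with H5-H9 only moderately stretched beyond dihydrogen. It thought that the oxygen lone pair and N3 would support positive charge on C9, so that H9 could leave with hydride character. The forecaster concluded that C9-H9 should be considerably stretched but not completely broken.

Now the energies. The calculation gives a 56.5 kcal/mol reaction energy. For the way back it finds a 12.1 kcal/mol reverse barrier above the separate products. The forward climb comes out as a barrier of 68.7 kcal/mol above the reactant. On that height: the blind forecast of 92.0 kcal/mol for the barrier lies 23.3 kcal/mol over the calculated value.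

How far have the bonds changed at the saddle point? This is a late transition state, and the three forming and breaking bonds have made 69% of their change in bond order on average at the transition state. The optimised structure has lengths of 0.88 Å for H5-H9 and 1.68 Å for C5-H5 and 1.80 Å for C9-H9. The forecast of 0.97 Å for H5-H9 is 0.09 Å longer than the calculated value and counts as a hit. For the bond at the hydroxyl-bearing carbon, the forecast of 1.60 Å for C9-H9 is 0.20 Å shorter than the calculated value.

The answer: a barrier of 68.7 kcal/mol above the reactant at B3LYP-D3/TZVP; a reaction energy of 56.5 kcal/mol at B3LYP-D3/TZVP.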